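`COC[CH2:8][C:9](C)(C)[Se@@:4](C)=[O:2]`

Two methyl groups and Se4 sit on C9. Next to it stands C8, a methylene carbon that carries H8 and a methoxymethyl group. Se4 carries a methyl group and O2, the latter drawn with a double bond, and the selenium atom is drawn as a stereocentre. The reaction as drawn is `COC[CH2:8][C:9](C)(C)[Se@@:4](C)=[O:2]>>COC[CH:8]=[C:9](C)C.C[Se:4][OH:2]`.

As drawn, from left to right, this step is a selenoxide syn elimination.

Which bonds change, and between which atoms? On the carbon skeleton, two bonds break: H8-C8 and C9-Se4. The one new bond drawn to hydrogen is H8-O2, which forms as H8 passes from C8 to the oxygen on selenium. Between the two carbons that lose these partners, C8-C9 rises to a double bond.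

What does each reacting atom bear at the end? The step gives two molecules. In the alkene `COC[CH:8]=[C:9](C)C`, C8 carries one hydrogen and the methoxymethyl group, and C9 carries two methyl groups. In `C[Se:4][OH:2]`, Se4 is singly bonded to O2 and to a methyl group, and O2 carries the former H8.

Geometries from B3LYP-D3(BJ)/def2-SVP; on them electronic energies in the gas phase, barriers from the reactant at its lowest located minimum.

+8.7 kcal/mol: by so much this step's barrier moves from B3LYP-D3(BJ)/def2-SVP, 16.5 kcal/mol, to ωB97M-V/def2-TZVP, 25.2 kcal/mol.

The moves of 151 steps computed alike in its class have the median +7.8 kcal/mol; eight of ten moves range from +6.2 kcal/mol to +9.4 kcal/mol: this step lies inside that span.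

The barrier at ωB97M-V/def2-TZVP of a next step computed alike is estimated by its barrier at B3LYP-D3(BJ)/def2-SVP with the class's median added, give or take 1.6 kcal/mol: among the steps counted the allowance covered eight of ten or more.

The bare distance between this step's two barriers is 8.7 kcal/mol; once the median is added the distance is 0.9 kcal/mol (the sum: 24.3 kcal/mol): within the allowance.

The 151 steps counted include this step.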